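`FC(F)[C:1]1=[CH:3][C:9](=[O:7])[C:10](=[O:6])[O:8]1>>FC(F)[C:1]([CH:3]=[C:9]=[O:7])=[O:8].[C-:10]#[O+:6]`

`c1cc([C:1]2=[CH:3][C:9](=[O:7])[C:10](=[O:6])[O:8]2)ccn1>>c1cc([C:1]([CH:3]=[C:9]=[O:7])=[O:8])ccn1.[C-:10]#[O+:6]`

Read from left to right, both reactions drawn here are of one class: each is a loss of carbon monoxide from a furan-2,3-dione to an alpha-oxoketene.

The difluoromethyl member and the 4-pyridyl member share one five-membered ring, made up of a single oxygen and four carbons. Around it run C1, C3, C9, C10 and O8: C1 and C3 are joined by a double bond, C9 carries the ketone oxygen O7, C10 carries the carbonyl oxygen O6, and O8 links C10 back to C1. Two bonds break in each reaction, O8-C10 and C10-C9, and no bond forms between atoms that stood apart. This frees C10 with O6 as carbon monoxide, and C10-O6 rises to a triple bond. In the open chain that stays behind, O8-C1 rises to a double bond, C3-C1 drops to a single bond and C9-C3 rises to a double bond, so that C1 ends as a ketone carbon and C3 and C9 as the ketene unit, with O7 on C9. The one group that is changed stands on C1. In the difluoromethyl member it is a carbon bearing two fluorines and one hydrogen; in the 4-pyridyl member it is a pyridine ring, bound to C1 through the carbon opposite the ring nitrogen. C1 keeps its three neighbours and stands next to O8, an atom that loses a bond.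

The barriers are told in electronic energy, all of them at B3LYP-D3(BJ)/def2-SVP; two barriers that lie 1.0 kcal/mol or less apart count as too close to call; the energies in both media rest on the geometries optimised in the gas phase; for either member a barrier is the height above the reactant at its lowest located minimum.

In the gas phase the calculation gives 23.9 kcal/mol for the difluoromethyl member and 27.6 kcal/mol for the 4-pyridyl member; between the two lies a gap of 3.7 kcal/mol, the difluoromethyl member being the lower.

The difluoromethyl member comes to a barrier of 26.8 kcal/mol in a conductor-like polarizable continuum model of acetonitrile, the 4-pyridyl member to one of 30.8 kcal/mol: the two lie 4.0 kcal/mol apart, and the difluoromethyl member has the lower barrier.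

Going from the gas phase to the conductor-like model of acetonitrile, the barrier of the difluoromethyl member moves by +2.9 kcal/mol, that of the 4-pyridyl member by +3.2 kcal/mol; with its sign, as the 4-pyridyl member's barrier less the difluoromethyl member's, the gap reads +3.7 kcal/mol and then +4.0 kcal/mol: a move of 0.3 kcal/mol.

For the 345 pairs counted in this class, which 238 reactions make up, a single barrier moves by a median of 3.0 kcal/mol, the gap of a pair by a median of 0.4 kcal/mol, signs left aside; eight of ten gaps keep within 0.9 kcal/mol; the order that is called in the gas phase, in 196 pairs, stands in the conductor-like model of acetonitrile in 183, is turned round in none and is too close to call in 13; this pair is among those counted.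

Should a further pair of this class come up, the gap in the gas phase stands for the gap in the conductor-like model of acetonitrile, give or take 0.9 kcal/mol in eight cases of ten; a barrier by itself moves by 3.0 kcal/mol in the median, at least twice as far as a gap (0.4 kcal/mol); none of these numbers says how accurate the continuum model is.

The gap of this pair moves by 0.3 kcal/mol, which lies within the 0.9 kcal/mol of eight in ten; and the order stands: the lower barrier is the difluoromethyl member's in the gas phase and in the conductor-like model of acetonitrile.

How often such an estimate holds was counted on some computed cases of the class; for further cases it may hold less often.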